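The bonds to make in `C/[N+:3]([CH2-:4])=[CH:1]\C#N.CC(C)(C)[CH:5]=[CH2:7]>>CC(C)(C)[C@@H:5]1[CH2:4][N:3](C)[C@H:1](C#N)[CH2:7]1` are C1-C7 and C4-C5; neither partner has a bond that has to break outright, and C7-C5 drops to a single bond in the same step. As drawn, from left to right, this step is a 1,3-dipolar cycloaddition of an azomethine ylide to an alkene.

The ylide is a chain of three atoms: C4, N3 and C1. C4 is a methylene end with two hydrogens and the formal negative charge. N3 carries the formal positive charge and a methyl group, and it is joined to C4 by a single bond and to C1 by a double bond. C1 carries one hydrogen and a cyano group. The alkene has a terminal double bond: C7 is its methylene end, and C5 carries one hydrogen and a tert-butyl group.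

The product is a neutral five-membered ring, a pyrrolidine, made of N3, C4, C5, C7 and C1. Both formal charges are gone, and N3 is now an amine nitrogen with three single bonds. C1 bears the cyano group and one hydrogen, C5 bears the tert-butyl group and one hydrogen, and both atoms are stereocentres. C4 and C7 are ring methylene groups.

In this class two molecules meet at the saddle point; its barriers here are measured from the separated molecules, at B3LYP-D3(BJ)/def2-SVP, on that level's own geometries and harmonic frequencies, each gas ideal at 1 atm, 298.15 K. This step's numbers are for its endo transition state. Three terms lead from the electronic barrier to the free energy of activation: zero-point energy, thermal enthalpy, and minus the temperature times the entropy, each as a change. This step's barrier goes from 2.3 kcal/mol in electronic energy to 17.1 kcal/mol in free energy: by +14.8 kcal/mol. At the saddle point the two partners travel and tumble as one body; the free motion that is lost shows in the entropy term, +13.7 kcal/mol by itself. Counted over 62 of the class's steps, the correction has a median of +14.4 kcal/mol; the middle four fifths reach from +13.5 kcal/mol to +15.2 kcal/mol; the step told here lies inside that range. With only the electronic barrier of a further step in hand: add 14.4 kcal/mol, keep 0.9 kcal/mol as margin; at least four of five counted steps lay inside. Here: 16.7 kcal/mol by the sum, 17.1 kcal/mol by the calculation: 0.4 kcal/mol apart, inside the margin.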